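`CC/[CH:5]=[CH:1]/[CH:4]=[CH2:8].COC(=O)[CH:9]=[CH2:2]`

I begin with the ring of atoms in which the bonds change. It has six atoms: C8, C4, C1 and C5 from the diene `CC/[CH:5]=[CH:1]/[CH:4]=[CH2:8]`, plus C9 and C2 from `COC(=O)[CH:9]=[CH2:2]`. I mark the ends. C5 carries the ethyl group and C8 is a bare methylene end. C9 carries the ester group and C2 is a bare methylene end. Two new bonds must join these four ends, and there are two ways to pair them. One pairing has C8-C9 and C5-C2 as its new bonds: the meta pairing. The other has C8-C2 and C5-C9 as its new bonds: the ortho pairing.

Whichever pairing closes, the rest of the ring does the same thing. C4-C1 rises to a double bond. C8-C4 drops to a single bond. C1-C5 drops to a single bond. C9-C2 drops to a single bond as well.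

Each pairing then goes by two names, endo and exo, and I keep all four apart. Endo meta gives `CC[C@@H]1C=CC[C@H](C(=O)OC)C1`. Endo ortho gives `CC[C@H]1C=CCC[C@H]1C(=O)OC`. Exo ortho gives `CC[C@@H]1C=CCC[C@H]1C(=O)OC`. Exo meta gives `CC[C@@H]1C=CC[C@@H](C(=O)OC)C1`.

What is open? How long are the two new bonds at each transition state? How high is each barrier from the shared start? Does the pairing matter to the barrier, or the name endo or exo?

I go path by path, and I start with endo meta. The optimised structure has lengths of 2.37 Å for C8-C9 and 2.14 Å for C5-C2 at the transition state of the endo meta path. Now I need an energy, and a convention for it: what follows is electronic energy at ωB97M-V/def2-TZVP on geometries from B3LYP-D3(BJ)/def2-SVP in the gas phase wherever nothing else is named, with each barrier counted from the separated molecules. The calculation gives a barrier on the endo meta path of 17.0 kcal/mol in electronic energy above the separated molecules at ωB97M-V/def2-TZVP//B3LYP-D3(BJ)/def2-SVP in the gas phase.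

Next comes endo ortho, with the other pair of new bonds. Here I find lengths of 2.07 Å for C8-C2 and 2.49 Å for C5-C9 at the transition state of the endo ortho path. That structure comes with a barrier on the endo ortho path of 15.9 kcal/mol in electronic energy above the separated molecules at ωB97M-V/def2-TZVP//B3LYP-D3(BJ)/def2-SVP in the gas phase.

Exo ortho keeps those bonds and changes the name. I read lengths of 2.05 Å for C8-C2 and 2.52 Å for C5-C9 at the transition state of the exo ortho path. The computed profile has a barrier on the exo ortho path of 16.1 kcal/mol in electronic energy above the separated molecules at ωB97M-V/def2-TZVP//B3LYP-D3(BJ)/def2-SVP in the gas phase.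

Exo meta goes back to the meta pairing. I find lengths of 2.39 Å for C8-C9 and 2.13 Å for C5-C2 at the transition state of the exo meta path. In the calculation this structure carries a barrier on the exo meta path of 17.2 kcal/mol in electronic energy above the separated molecules at ωB97M-V/def2-TZVP//B3LYP-D3(BJ)/def2-SVP in the gas phase.

Now I set the paths side by side. Within the endo name, what does the pairing do? The barrier in electronic energy above the separated molecules at ωB97M-V/def2-TZVP//B3LYP-D3(BJ)/def2-SVP in the gas phase on the endo ortho path, 15.9 kcal/mol, is lower than that on the endo meta path, 17.0 kcal/mol. Within the exo name? The barrier in electronic energy above the separated molecules at ωB97M-V/def2-TZVP//B3LYP-D3(BJ)/def2-SVP in the gas phase on the exo ortho path, 16.1 kcal/mol, is lower than that on the exo meta path, 17.2 kcal/mol. Now the other cut. What does endo against exo do in the meta pairing? The barrier in electronic energy above the separated molecules at ωB97M-V/def2-TZVP//B3LYP-D3(BJ)/def2-SVP in the gas phase on the exo meta path, 17.2 kcal/mol, and that on the endo meta path, 17.0 kcal/mol, are about the same. And in the ortho pairing? The barrier in electronic energy above the separated molecules at ωB97M-V/def2-TZVP//B3LYP-D3(BJ)/def2-SVP in the gas phase of the endo ortho path and that of the exo ortho path lie 0.2 kcal/mol apart, which counts as about the same. I commit to the plain reading: the endo ortho path and the exo ortho path lie too close to name a winner. I write down a range of 1.3 kcal/mol between the lowest and the highest value of the barrier in electronic energy above the separated molecules at ωB97M-V/def2-TZVP//B3LYP-D3(BJ)/def2-SVP in the gas phase in the series.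

One convention, then the bonds: charges are IAO charges and bond orders are Wiberg bond orders in the IAO basis, at B3LYP-D3(BJ)/def2-SVP. How far along is each transition state? The transition state is early in all four paths. Which new bond has come further on the ortho paths? At the transition state of the exo ortho path, C8-C2 is further along than C5-C9. At the transition state of the endo ortho path, C5-C9 is less advanced than C8-C2. On the meta paths I set the distances next to each other. C8-C9 at the transition state of the endo meta path, 2.37 Å, is longer than C5-C2, 2.14 Å. C8-C9 at the transition state of the exo meta path, 2.39 Å, is longer than C5-C2, 2.13 Å.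

Now the charges on C9 and C2, with the two endo paths side by side. I read a charge of -0.24 e on C2 at the transition state of the endo ortho path and a charge of -0.21 e on C9. Beside them I set a charge of -0.19 e on C9 at the transition state of the endo meta path and a charge of -0.25 e on C2.

One question remains: what lies at the far side of each path, once the ring has closed? Computed for the four products, in rising order of the reaction energy in electronic energy between the separate, relaxed molecules of the two sides at ωB97M-V/def2-TZVP//B3LYP-D3(BJ)/def2-SVP in the gas phase: the exo ortho path, -45.5 kcal/mol, and the endo meta path, -45.4 kcal/mol, and the exo meta path, -45.1 kcal/mol, and the endo ortho path, -44.8 kcal/mol, about the same.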